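On the left of `[CH:5]#[CH:6].N#CC[S:7][OH:2]>>N#CC[S@@:7]([CH:6]=[CH2:5])=[O:2]`, sulfur S7 of the sulfenic acid carries O2 and a cyanomethyl group, which is a methylene bearing a cyano group, while O2 carries H2. The cyano group stands one carbon away from S7. The other molecule is ethyne: C5 and C6 are joined by a triple bond, each holds one hydrogen of its own, and neither carbon has a substituent. In a single drawn step, the O2-H2 bond breaks, H2 moves onto C5 to form the C5-H2 bond, and S7 attaches to the other alkyne carbon to form the C6-S7 bond. What is new in the vinyl sulfoxide is this: C6 now bears S7, C5 now bears the former H2 beside its original hydrogen, the two carbons are drawn with a double bond between them, and O2 has lost its hydrogen and is doubly bonded to S7.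

A card (a summary in numbers, counted over reactions of one class) of this reaction's class rests on 38 reactions that we have computed ourselves; each is, as drawn, a syn addition of a sulfenic acid to an alkyne over five centres, giving the vinyl sulfoxide; all of them pair ethyne or a terminal alkyne with methanesulfenic acid or another sulfenic acid; their size: 5 to 9 non-hydrogen atoms in all. Among the card's reactions the group on the triple bond and the group on the sulfur of a sulfenic acid change. A barrier counts from the separated molecules; all energies are electronic, at ωB97M-V/def2-TZVP//B3LYP-D3(BJ)/def2-SVP in the gas phase. Half of the card's barriers lie under 13.2 kcal/mol, half over it; the middle eight tenths reach from 8.6 kcal/mol to 15.7 kcal/mol. With each member left out in turn, the median of the others misses its barrier by 1.9 kcal/mol on the mean and comes within two kcal/mol for 61% of them. The estimate for this reaction is 13.1 kcal/mol: the median of the members beside it. The barrier that the calculation finds for this reaction is 16.5 kcal/mol. This reaction's barrier falls over the upper end of the span of eight of ten of the card's barriers. The estimate is 3.4 kcal/mol too low; this miss is larger than the card's mean error, 1.9 kcal/mol. At the saddle point, in eight of ten of the card's reactions C5-H2 measures between 1.43 Å and 1.59 Å; the card's estimate is 1.46 Å, the calculated length 1.43 Å; in eight of ten of the card's reactions C6-S7 measures between 2.32 Å and 2.42 Å; the card's estimate is 2.38 Å, the calculated length 2.39 Å; in eight of ten of the card's reactions O2-H2 measures between 1.08 Å and 1.17 Å; the card's estimate is 1.15 Å, the calculated length 1.17 Å.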